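Two bonds have to be made in `COC(=O)[N-:9]/[N+:3](C)=[N:5]/C.C1C[CH:4]=[CH:1]O1>>COC(=O)[N:9]1[N:3](C)[N:5](C)[C@@H:4]2CCO[C@H:1]12`: N5-C4 and N9-C1. Nothing breaks outright, but C4-C1 drops to a single bond and N5-N3 drops to a single bond. The left partner is a chain of three nitrogens. N9 carries the formal negative charge and the methoxycarbonyl group, N3 carries the formal positive charge and a methyl group, and N5 carries a methyl group. The alkene sits in a five-membered ring with the ring oxygen on C1. The product keeps that oxygen ring and adds a second five-membered ring of N9, N3, N5, C4 and C1, and the two rings share C4-C1.

The step drawn here, read from left to right, is a 1,3-dipolar cycloaddition of an azimine to an alkene.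

The transition state comes from an optimisation at B3LYP-D3(BJ)/def2-SVP in the gas phase, and so do the minima on both sides. At that saddle point the reacting atoms form a ring of five atoms, in the exo arrangement. Anyone who picks a barrier out of a paper is picking it at some level. How high is the climb to this saddle point? How far does that height differ from level to level on these structures? Does it matter where the count starts?

Unless something else is named, an energy here is an electronic energy at B3LYP-D3(BJ)/def2-SVP in the gas phase, and a barrier is counted from the separated molecules. Two further levels come as single points on the optimised structures, and their shifts are the place to start. Going from B3LYP-D3(BJ)/def2-SVP to M06-2X/def2-TZVP//B3LYP-D3(BJ)/def2-SVP, in electronic energy in the gas phase, raises the barrier, counted from the separated molecules, by 8.2 kcal/mol. Then, for the second of them, going from B3LYP-D3(BJ)/def2-SVP to PBE0-D3(BJ)/def2-SVP//B3LYP-D3(BJ)/def2-SVP, in electronic energy in the gas phase, moves the barrier, counted from the separated molecules, by 0.7 kcal/mol, which counts as about the same.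

For the heights themselves, with the saddle point and the minima on both sides kept as optimised at B3LYP-D3(BJ)/def2-SVP, the barrier in electronic energy above the separated molecules in the gas phase comes to 1.7 kcal/mol at B3LYP-D3(BJ)/def2-SVP, 9.9 kcal/mol at M06-2X/def2-TZVP and 1.0 kcal/mol at PBE0-D3(BJ)/def2-SVP.

The count can also start from the two molecules lying together. How high is the climb from there? The calculation has a barrier in electronic energy above the complex of the two partners at PBE0-D3(BJ)/def2-SVP//B3LYP-D3(BJ)/def2-SVP in the gas phase that comes to 11.9 kcal/mol. Next comes a barrier in electronic energy above the complex of the two partners at B3LYP-D3(BJ)/def2-SVP in the gas phase that comes to 13.7 kcal/mol. Counted from the complex of the two partners the barrier in electronic energy at B3LYP-D3(BJ)/def2-SVP in the gas phase is 12.0 kcal/mol higher than counted from the separated molecules. The depth of the complex is no sharp number here: in a double-zeta basis close partners borrow each other's basis functions, and that lowers both the complex and the transition state by a few kcal/mol against the separated molecules.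

Now the other end of the step: what does the finished ring system release? The optimised structures give a reaction energy of -45.5 kcal/mol in electronic energy between the separate, relaxed molecules of the two sides at B3LYP-D3(BJ)/def2-SVP in the gas phase. Beside it stands a reaction energy of -45.6 kcal/mol in electronic energy between the separate, relaxed molecules of the two sides at M06-2X/def2-TZVP//B3LYP-D3(BJ)/def2-SVP in the gas phase. The third entry is a reaction energy of -53.3 kcal/mol in electronic energy between the separate, relaxed molecules of the two sides at PBE0-D3(BJ)/def2-SVP//B3LYP-D3(BJ)/def2-SVP in the gas phase.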